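What the forecaster could see was the reaction as drawn: `COC[C@@H]1C[C@@H:1]2[CH:2]=[C:6](C(=O)OC)[C@H:4]1[O:7][C:3]2=O>>COC[C@@H]1C[CH:1]=[CH:2][C:6](C(=O)OC)=[CH:4]1.O=[C:3]=[O:7]`. It could see the structures and the bonds that change. What it could not see was any number from the calculation.

What do the structures say? The reactant is built on a six-membered carbocycle with a methoxymethyl group on one ring carbon and a lactone bridge across the ring. The bridge has two atoms, the carbonyl carbon C3 and the ring oxygen O7. C3 is bonded to C1, O7 is bonded to C4, and C2 and C6 share the double bond of the ring. The ester group stands on C6.

As drawn, from left to right, this step is a retro-Diels-Alder loss of carbon dioxide from the bicyclic adduct of a 2-pyrone and an alkene.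

Which bonds are at stake? C1-C3 and C4-O7 break in the same step, so the bridge leaves as carbon dioxide. C1-C2 rises to a double bond, and C6-C4 rises to a double bond. O7-C3 rises to a double bond as well, while C2-C6 drops to a single bond. The ring that remains is a conjugated diene with the ester group still in place.

How high should the barrier be? The forecaster reasoned that the extrusion would need heating. It thought that the bicyclic frame and the ester group on C6 would bring the barrier down somewhat. The forecaster expected the favourable energy balance of the step to lower it further.

How should the two breaking bonds look at the transition state? The forecaster reasoned that the carbonyl group on C3 would assist the stretch of the polar C4-O7 bond. It expected that bond to be stretched by a smaller amount than the carbon-carbon bond. The forecaster expected C1-C3 to be the longer of the two because it lacked that assistance.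

Where should the transition state lie along the path? The forecaster judged that the step would be strongly favourable and would still have a real barrier. It expected the transition state to sit roughly midway.

The energies come next, with the balance of the two sides as the opening question. What follows is electronic energy at ωB97M-V/def2-TZVP on geometries from B3LYP-D3(BJ)/def2-SVP in the gas phase wherever nothing else is named, with each barrier counted from the reactant at its lowest located minimum. The calculation places the two sides at a reaction energy of -0.5 kcal/mol in electronic energy between the separate, relaxed molecules of the two sides at ωB97M-V/def2-TZVP//B3LYP-D3(BJ)/def2-SVP in the gas phase. In electronic energy at this level, the step is less favourable than the forecaster expected.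

And the climb itself? The computed path has a barrier of 40.9 kcal/mol in electronic energy above the reactant at its lowest located minimum at ωB97M-V/def2-TZVP//B3LYP-D3(BJ)/def2-SVP in the gas phase. The blind forecast of 33.0 kcal/mol for the barrier in electronic energy above the reactant at its lowest located minimum at ωB97M-V/def2-TZVP//B3LYP-D3(BJ)/def2-SVP in the gas phase was 7.9 kcal/mol too low.

Now the geometry, beginning with the carbon-carbon bond. The optimised structures have a C1-C3 distance of 1.53 Å at the reactant end of the path and a C1-C3 distance of 1.83 Å at the transition state. The forecast of 2.20 Å for C1-C3 was 0.37 Å too long.

What of the carbon-oxygen bond? The path runs from a C4-O7 distance of 1.45 Å at the reactant end of the path to a C4-O7 distance of 2.14 Å at the transition state. The forecast of 2.05 Å for C4-O7 was 0.09 Å too short, which counts as a hit.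

How far has each bond come at the saddle point? The charges are IAO charges and the bond orders are of Wiberg's kind, in the IAO basis, at B3LYP-D3(BJ)/def2-SVP. The bond order of C4-O7 at the transition state, 0.28, is smaller than that of C1-C3, 0.55. The bonds drawn double in the diene carry a bond order of 1.31 for C1-C2 at the transition state and a bond order of 1.37 for C6-C4. The departing carbon dioxide unit has a bond order of 1.52 for O7-C3, and the ring has a bond order of 1.37 for C2-C6.

The same question can be put as a share of each bond's whole change. C1-C3 stands at 41% of its change in bond order, and C4-O7 stands at 69% of its change in bond order. At the transition state, C4-O7 is further along than C1-C3. The balance between the two breaking bonds comes out as a synchronicity of 0.75 at the transition state.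

And the course of the path? Along the path the bonds change in one stage, and along the path C4-O7 changes before C1-C3.

One question remains: where does the saddle point stand along the path? On average the two breaking bonds stand at 55% of their change in bond order at the transition state. The blind forecast that the transition state would be central holds: the transition state is central.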